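`C[C:2](=[O:1])[CH:9](N)[C:6](C)=O`

The bonds that change in this step lie among four atoms, O1, C2, C9 and C6, and at the saddle point these reacting atoms form a ring of four. The reactant `C[C:2](=[O:1])[CH:9](N)[C:6](C)=O` carries two acetyl groups and an amino group on C9. One acetyl carbon, C6, leaves C9 and ends on the oxygen of the other acetyl group, which gives the enol ester `C/[C:2]([O:1][C:6](C)=O)=[CH:9]\N`. Read off the drawn structures, C6-O1 forms and C9-C6 breaks. Within the same ring, C9-C2 rises to a double bond, and C2-O1 drops to a single bond. The amino group stays on C9 throughout, and both methyl groups keep their carbon atoms.

The saddle point and the minima on both sides of it were optimised at B3LYP-D3(BJ)/def2-SVP in the gas phase, and every other level discussed below is a single point on those geometries. What this case can show is limited to these levels and this one saddle point. Two questions are open. How high is the barrier for moving an acetyl group through this ring? By how much does the number differ when the level is changed?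

A convention is needed before any energy is quoted: barriers are counted from the minimum at the reactant end of the path; unless something else is named they are given in electronic energy, in the gas phase, at B3LYP-D3(BJ)/def2-SVP. At the geometry's own level the calculation finds a barrier in electronic energy above the minimum at the reactant end of the path at B3LYP-D3(BJ)/def2-SVP in the gas phase that comes to 52.1 kcal/mol. The two ends of the path are separated by a reaction energy in electronic energy between the minima at the two ends of the path at B3LYP-D3(BJ)/def2-SVP in the gas phase that comes to 2.0 kcal/mol.

The nearest relative by name is the same level with its dispersion term left out, for which the single points give a barrier in electronic energy above the minimum at the reactant end of the path at B3LYP/def2-SVP//B3LYP-D3(BJ)/def2-SVP in the gas phase that comes to 51.7 kcal/mol. As for the term itself, at B3LYP-D3(BJ)/def2-SVP, in electronic energy, the D3(BJ) dispersion term moves the barrier, counted from the minimum at the reactant end of the path, by 0.4 kcal/mol, which counts as about the same.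

Next in the order of names comes a level that differs in both components, with a barrier in electronic energy above the minimum at the reactant end of the path at M06-2X/def2-TZVP//B3LYP-D3(BJ)/def2-SVP in the gas phase that comes to 55.0 kcal/mol. Set against the geometry's own level, in electronic energy in the gas phase, the change from B3LYP-D3(BJ)/def2-SVP to M06-2X/def2-TZVP//B3LYP-D3(BJ)/def2-SVP raises the barrier, counted from the minimum at the reactant end of the path, by 3.0 kcal/mol. Its companion value for the two minima is a reaction energy in electronic energy between the minima at the two ends of the path at M06-2X/def2-TZVP//B3LYP-D3(BJ)/def2-SVP in the gas phase that comes to 0.8 kcal/mol.

The remaining level yields a barrier in electronic energy above the minimum at the reactant end of the path at ωB97M-V/def2-TZVP//B3LYP-D3(BJ)/def2-SVP in the gas phase that comes to 54.4 kcal/mol, accompanied by a reaction energy in electronic energy between the minima at the two ends of the path at ωB97M-V/def2-TZVP//B3LYP-D3(BJ)/def2-SVP in the gas phase that comes to 3.2 kcal/mol. For this final pairing, in electronic energy in the gas phase, the change from B3LYP-D3(BJ)/def2-SVP to ωB97M-V/def2-TZVP//B3LYP-D3(BJ)/def2-SVP raises the barrier, counted from the minimum at the reactant end of the path, by 2.3 kcal/mol.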